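Which bonds between the labelled atoms have to change in `COC(=O)[C:3](C#N)=[N+:5]=[N-:7].CS[C:1]#[CH:8]>>COC(=O)[C@@:3]1(C#N)[N:5]=[N:7][CH:8]=[C:1]1SC`, what sits at the reacting atoms, and what barrier does this step have?

The step drawn here, read from left to right, is a 1,3-dipolar cycloaddition of a diazo compound to an alkyne.

Two new bonds have to be made, C3-C1 and N7-C8. Nothing has to be broken outright: every pair of atoms joined in the reactants stays joined in the product. C3-N5 drops to a single bond, and C1-C8 drops to a double bond. N5-N7 is drawn as a double bond on both sides of the arrow.

The diazo compound is methyl cyanodiazoacetate. Its C3 has no hydrogen and carries the methyl ester group, the cyano group and the diazo unit. Within that unit, C3 is double-bonded to N5, N5 bears the formal positive charge, and the end atom N7 bears the formal negative charge. The alkyne is ethynyl methyl sulfide, a terminal alkyne of two carbons joined by a triple bond. Its C1 carries the sulfur of the methylthio group, and its C8 carries the one alkyne hydrogen.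

The product is a neutral five-membered ring of C3, N5, N7, C8 and C1, with no formal charges left. C3 is a saturated ring carbon bonded to N5 and to C1, and it keeps the ester and cyano groups; it is drawn as a stereocentre of one configuration. N7 is bonded to C8, which keeps its hydrogen, and C1 keeps the methylthio group.

Geometries from B3LYP-D3(BJ)/def2-SVP; on them electronic energies in the gas phase, barriers from the separated molecules.

23.3 kcal/mol at B3LYP/def2-SVP, 14.5 kcal/mol at B3LYP-D3(BJ)/def2-SVP: this step's barrier moves by -8.8 kcal/mol between the two.

That move has a median of -7.9 kcal/mol in its class (226 steps computed alike) and runs from -9.7 kcal/mol to -6.2 kcal/mol in eight of ten: this step lies inside that span.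

Add the class's median to a barrier at B3LYP/def2-SVP: in eight of ten or more of these steps the sum lay within 1.8 kcal/mol of the barrier at B3LYP-D3(BJ)/def2-SVP; on a next step of the class allow for as much.

For this step too the sum came within the allowance: 15.4 kcal/mol, 0.9 kcal/mol from its barrier at B3LYP-D3(BJ)/def2-SVP.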